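Note to self, so I can pick this one up cold. Reading the drawing of `C/[N:5]=[CH:7]/[CH-:6][N+:4]#[C:1]c1ccc(Br)cc1>>C[n:5]1[cH:7][cH:6][n:4][c:1]1-c1ccc(Br)cc1`: a para-bromophenyl group sits on C1, a methyl group sits on N5, and these two atoms are the ones that get joined. As drawn, from left to right, this step is a ring closure of a C-imidoyl nitrile ylide to an imidazole.

Left side: one open-chain molecule, neutral overall, with two formal charges on it, a plus on N4 and a minus on C6. C6 carries the minus and one hydrogen, and C7 carries one hydrogen too. C1 is the carbon end of a triple bond to N4, and N5 is drawn double-bonded to C7.

Right side: one molecule again, made of the same atoms, and this time a five-membered ring, the imidazole, with no formal charges left on it. The ring atoms are C1, N4, C6, C7 and N5.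

What changes in the drawing: there is one new bond, C1-N5, which forms and closes the ring, and no bond breaks outright. The rest is rewritten bond orders. C1-N4 is drawn triple on the left and double on the right. C7-N5 drops to a single bond. C6-C7 rises to a double bond.

The level is B3LYP-D3(BJ)/def2-SVP in the gas phase, for geometries and harmonic frequencies too; throughout this class one molecule becomes another; the two reaction energies told here are taken between the reactant and the product, each at its lowest located minimum, as the product side's energy less the reactant side's. In electronic energy the reaction energy is -58.5 kcal/mol, with zero-point energy -55.3 kcal/mol: this step's correction comes to +3.2 kcal/mol. Zero-point energy is what vibrations hold even at absolute zero, and the correction is its change from the reactant side to the product side; the number of molecules stays the same, so no free motion is traded for vibration: the correction comes from vibrations that have grown stiffer or softer. Over 17,607 computed steps of every class in which one molecule becomes another (up to 26 non-hydrogen atoms), the corrections have their median at 0.0 kcal/mol; -0.9 kcal/mol to +1.9 kcal/mol holds four in five; without a class to go by, the rule by the count of molecules gives the estimate: the electronic reaction energy itself, with a margin of 1.9 kcal/mol. In this one class 77 steps are counted: median correction +3.0 kcal/mol, four fifths of them between +2.7 kcal/mol and +3.3 kcal/mol; the step told here stands inside that range. Knowing the class sharpens the estimate: add 3.0 kcal/mol to the electronic reaction energy of a further step to reach the one with zero-point energy, margin 0.3 kcal/mol (how far that range reaches from its median: at least four in five of the counted steps stay within that margin); both margins are on the correction between the two kinds of energy, neither on the level's own error. This step by the count of molecules: -58.5 kcal/mol unchanged, against -55.3 kcal/mol from the calculation, a gap of 3.2 kcal/mol, outside the count's margin of 1.9 kcal/mol. With the class's median instead, -58.5 kcal/mol plus 3.0 kcal/mol makes -55.5 kcal/mol, 0.2 kcal/mol away from the computed -55.3 kcal/mol, inside the class's margin of 0.3 kcal/mol; here the class's rule comes nearer. With the geometries unchanged, a better level, ωB97M-V/def2-TZVP, gives this step an electronic reaction energy of -66.2 kcal/mol.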